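Before any numbers, I look at what sits on the atoms that have to react. Here is the reaction: `CC(=O)Oc1ccc([C:7]#[N+:1][S-:9])cc1.Br[C:8]#[CH:2]>>CC(=O)Oc1ccc(-[c:7]2[n:1][s:9][c:8](Br)[cH:2]2)cc1`. On the left, C7 carries a benzene ring, and that ring has an acetate ester on the position opposite C7. C7 is triple-bonded to N1, which carries the plus charge, and N1 is joined to S9, which carries the minus charge. The partner is a very small molecule: C8 bears a bromine, C2 bears a hydrogen, and a triple bond joins the two carbons. Two bonds form, C7-C2 and S9-C8, so a five-membered ring closes from C7, N1, S9, C8 and C2. In the product, bromine stays on C8 and hydrogen stays on C2.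

As drawn, from left to right, this step is a 1,3-dipolar cycloaddition of a nitrile sulfide to an alkyne.

The saddle point and the minima on both sides were optimised at B3LYP-D3(BJ)/def2-SVP, and each other level here is a single point on those structures. Two things are open for anyone planning around this step. How high is the barrier? And how far does that number differ from one level to another on the same structures? For all that comes, barriers are counted from the separated molecules; unless something else is named they are given in electronic energy, in the gas phase, at B3LYP-D3(BJ)/def2-SVP.

Take the shifts one level at a time, starting with a pair that shares a functional and differs in basis set. On the first basis set of that pair, set against B3LYP-D3(BJ)/def2-SVP, PBE0-D3(BJ)/def2-SVP//B3LYP-D3(BJ)/def2-SVP moves the barrier, counted from the separated molecules, by 0.3 kcal/mol, which counts as about the same, both in electronic energy in the gas phase. The same functional on the other basis set comes next: set against B3LYP-D3(BJ)/def2-SVP, PBE0-D3(BJ)/def2-TZVP//B3LYP-D3(BJ)/def2-SVP raises the barrier, counted from the separated molecules, by 1.2 kcal/mol, both in electronic energy in the gas phase. Then comes another functional, back on the first basis set: set against B3LYP-D3(BJ)/def2-SVP, ωB97X-D/def2-SVP//B3LYP-D3(BJ)/def2-SVP raises the barrier, counted from the separated molecules, by 4.0 kcal/mol, both in electronic energy in the gas phase. The remaining level has a further functional on the second basis set: set against B3LYP-D3(BJ)/def2-SVP, M06-2X/def2-TZVP//B3LYP-D3(BJ)/def2-SVP raises the barrier, counted from the separated molecules, by 5.6 kcal/mol, both in electronic energy in the gas phase.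

Now the barriers themselves, in the same order. The geometry's own level opens the row, and the calculation has a barrier of 8.1 kcal/mol in electronic energy above the separated molecules at B3LYP-D3(BJ)/def2-SVP in the gas phase. The pair sharing a functional starts with a barrier of 7.8 kcal/mol in electronic energy above the separated molecules at PBE0-D3(BJ)/def2-SVP//B3LYP-D3(BJ)/def2-SVP in the gas phase. Its partner on the other basis set has a barrier of 9.3 kcal/mol in electronic energy above the separated molecules at PBE0-D3(BJ)/def2-TZVP//B3LYP-D3(BJ)/def2-SVP in the gas phase. The next functional comes with a barrier of 12.1 kcal/mol in electronic energy above the separated molecules at ωB97X-D/def2-SVP//B3LYP-D3(BJ)/def2-SVP in the gas phase. Closing the row stands a barrier of 13.7 kcal/mol in electronic energy above the separated molecules at M06-2X/def2-TZVP//B3LYP-D3(BJ)/def2-SVP in the gas phase.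

What about the two ends of the path, the starting molecules and the finished ring? The geometry's own level has a -84.2 kcal/mol reaction energy in electronic energy between the separate, relaxed molecules of the two sides at B3LYP-D3(BJ)/def2-SVP in the gas phase. The pair sharing a functional starts with a -94.1 kcal/mol reaction energy in electronic energy between the separate, relaxed molecules of the two sides at PBE0-D3(BJ)/def2-SVP//B3LYP-D3(BJ)/def2-SVP in the gas phase. On its other basis set, the calculation has a -93.8 kcal/mol reaction energy in electronic energy between the separate, relaxed molecules of the two sides at PBE0-D3(BJ)/def2-TZVP//B3LYP-D3(BJ)/def2-SVP in the gas phase. The next functional comes with a -89.7 kcal/mol reaction energy in electronic energy between the separate, relaxed molecules of the two sides at ωB97X-D/def2-SVP//B3LYP-D3(BJ)/def2-SVP in the gas phase. The row closes with a -83.5 kcal/mol reaction energy in electronic energy between the separate, relaxed molecules of the two sides at M06-2X/def2-TZVP//B3LYP-D3(BJ)/def2-SVP in the gas phase.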